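A: The forecaster's first thought was that this five-membered ring would shed its sulfur dioxide in one motion, with both carbon-sulfur bonds stretching as the ring opened to a diene.

B: Draw it for me. What is bonded to what?

A: The reactant is `CC(C)(C)O[C:7]1=[CH:1][CH2:8][S:6](=O)(=O)[CH2:9]1`. S6 is bonded to C8 and C9, C8 is joined to C1, C9 is joined to C7, and the double bond runs between C1 and C7, with the tert-butoxy group on C7. The products are the diene `[CH2:8]=[CH:1][C:7](=[CH2:9])OC(C)(C)C` and sulfur dioxide, `O=[S:6]=O`. C8-S6 and C9-S6 break. C8-C1 rises to a double bond, C7-C9 rises to a double bond, and C1-C7 drops to a single bond.

B: Those two bonds to sulfur look alike. What did the forecaster make of the difference?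

A: The forecaster reasoned that the tert-butoxy group would break the symmetry. It expected the departing sulfur to draw electron density away and leave positive character on carbon. That character would be better tolerated where the oxygen could reach it through an allylic array. The forecaster argued that C8, C1 and C7 would form such an array, ending at the oxygen-bearing carbon. Stretching C9-S6 should help less, since it would put the oxygen at the middle of the allylic unit. The forecaster concluded that C8-S6 should be the more stretched bond.

B: And the height of the barrier?

A: The forecaster thought the barrier would be chiefly the cost of stretching two carbon-sulfur bonds at once. It expected the developing conjugation to pay back part of that cost.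

B: Where along the path should the saddle point lie, then?

A: The forecaster judged that a diene plus a small stable molecule would lie uphill of the ring in electronic energy. It reasoned that the transition state should then sit midway, with both bonds stretched and neither severed.

B: Now the calculation. How high does the barrier come out?

A: What follows is electronic energy at PBE0-D3(BJ)/def2-SVP on geometries from B3LYP-D3(BJ)/def2-SVP in the gas phase wherever nothing else is named, with each barrier counted from the reactant at its lowest located minimum. On the geometries optimised at B3LYP-D3(BJ)/def2-SVP, the saddle point's and those of the minima on both sides, the barrier in electronic energy above the reactant at its lowest located minimum in the gas phase comes to 19.0 kcal/mol at B3LYP-D3(BJ)/def2-SVP, 23.9 kcal/mol at B3LYP-D3(BJ)/def2-TZVP, 27.9 kcal/mol at M06-2X/6-311+G(d,p), 30.5 kcal/mol at PBE0-D3(BJ)/def2-TZVP and 25.5 kcal/mol at PBE0-D3(BJ)/def2-SVP. The blind forecast of 32.0 kcal/mol for the barrier in electronic energy above the reactant at its lowest located minimum at PBE0-D3(BJ)/def2-SVP//B3LYP-D3(BJ)/def2-SVP in the gas phase lies 6.5 kcal/mol over the calculated value.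

B: And the step as a whole?

A: It carries a reaction energy in electronic energy between the separate, relaxed molecules of the two sides at PBE0-D3(BJ)/def2-SVP//B3LYP-D3(BJ)/def2-SVP in the gas phase that comes to 18.9 kcal/mol.

B: Does the surrounding medium move the barrier?

A: Going from the gas phase to the SMD (solvation model based on density) continuum model of acetonitrile at B3LYP-D3(BJ)/def2-SVP, in electronic energy, moves the barrier, counted from the reactant at its lowest located minimum, by 0.3 kcal/mol, which counts as about the same. Going from the gas phase to the SMD (solvation model based on density) continuum model of toluene at B3LYP-D3(BJ)/def2-SVP, in electronic energy, moves the barrier, counted from the reactant at its lowest located minimum, by 0.0 kcal/mol, which counts as about the same.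

B: Back to the geometry. What happens to C8-S6?

A: The path opens with C8-S6 measuring 1.84 Å at the reactant end of the path and comes to C8-S6 measuring 2.40 Å at the transition state. The forecast of 2.45 Å for C8-S6 is 0.05 Å longer than the calculated value and counts as a hit.

B: And C9-S6?

A: Here the path opens with C9-S6 measuring 1.83 Å at the reactant end of the path and comes to C9-S6 measuring 2.05 Å at the transition state. The forecast of 2.25 Å for C9-S6 is 0.20 Å longer than the calculated value.

B: What motion carries the molecule across the saddle point?

A: The saddle point has a single imaginary frequency of 283i cm-1. Of the stretching of the two breaking bonds in the imaginary mode, C8-S6 makes up 72%. Along the path the bonds change in one stage.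

B: And the bonding at that point?

A: The bond orders are of Wiberg's kind, in the IAO basis and the charges are IAO charges, at B3LYP-D3(BJ)/def2-SVP. The two bonds to sulfur stand at a bond order of 0.32 for C8-S6 at the transition state and a bond order of 0.54 for C9-S6. The carbon frame has a bond order of 1.42 for C8-C1, a bond order of 1.18 for C7-C9 and a bond order of 1.42 for C1-C7. C8-S6 has made 58% of its change in bond order, and C9-S6 has made 33% of its change in bond order. At the transition state, C9-S6 is less advanced than C8-S6.

B: And over both bonds to sulfur?

A: On average the two breaking bonds stand at 46% of their change in bond order at the transition state. The blind forecast that the transition state would be central holds: this is a central transition state.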